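Let us read this one together, and keep the drawing in front of you: `N#Cc1cccc([N:5]=[N+:9]=[N-:3])c1.CO[C:8](C)=[CH2:7]>>CO[C@@:8]1(C)[N:5](c2cccc(C#N)c2)[N:9]=[N:3][CH2:7]1`. What do you see on and next to the reacting atoms? On the left stands `N#Cc1cccc([N:5]=[N+:9]=[N-:3])c1`, an azide. Its chain of three nitrogens runs N5, N9, N3. N5 is bonded to a benzene ring, and that ring carries a cyano group in the meta position relative to N5. N9, in the middle, has the formal positive charge, and N3, at the end, has the formal negative charge and carries no group. Beside it stands `[CH2:7]=[C:8](C)OC`, the alkene. Look at its two carbons. C8 carries a methoxy group and a methyl group. C7 is a bare methylene end with two hydrogens. So the two ends of the alkene differ, and the two ends of the azide differ as well.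

Now read across the arrow to `CO[C@:8]1(C)[CH2:7][N:3]=[N:9][N:5]1c1cccc(C#N)c1`. You find a ring of five atoms there. Going round it you meet C8, N5, N9, N3 and C7, and then C8 again. C8 keeps its methoxy and methyl groups, and N5 keeps its benzene ring.

As drawn, from left to right, this step is a 1,3-dipolar cycloaddition of an azide to an alkene.

Two bonds form, N5-C8 and N3-C7. C8-C7 drops to a single bond, and N5-N9 drops to a single bond.

Two conventions for the walk along the path. Bond orders are Wiberg bond orders in the IAO basis. The setting, unless another is named: electronic energy, B3LYP-D3(BJ)/def2-SVP, the gas phase, with a barrier measured from the complex of the two partners.

Where does the transition state lie? The transition state comes at 35% of the stretch of the path in which the bonds change. Now look at N5-C8 and N3-C7 there: the point at 35% of the stretch of the path in which the bonds change has an electronic energy at B3LYP-D3(BJ)/def2-SVP in the gas phase of 17.3 kcal/mol above the complex of the two partners, with 2.34 Å for N5-C8 (bond order 0.20), 2.03 Å for N3-C7 (0.44).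

How high is the barrier? The computed climb comes out as a barrier that comes to 17.3 kcal/mol above the complex of the two partners, in electronic energy at B3LYP-D3(BJ)/def2-SVP in the gas phase. Beside it stands a barrier that comes to 22.7 kcal/mol above the complex of the two partners, in electronic energy at ωB97M-V/def2-TZVP//B3LYP-D3(BJ)/def2-SVP in the gas phase.

Which of the two new bonds has come further at that point? At the transition state, N5-C8 is less advanced than N3-C7. And how far have the two come on average? The two forming bonds have made 33% of their change in bond order at the transition state, on average: by that measure (under 40% early, over 60% late) it is early; where it lies on the way, in per cent of the stretch, is another measure.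

Do N5-C8 and N3-C7 change together or one after the other? Along the path N3-C7 changes before N5-C8. At which points of the stretch is each of them half changed? N3-C7 is half changed at 39% of the stretch of the path in which the bonds change, and N5-C8 is half changed at 65% of that stretch.

Then read N5-C8 and N3-C7 once more: the point at 97% of the stretch of the path in which the bonds change has an electronic energy at B3LYP-D3(BJ)/def2-SVP in the gas phase of 10.1 kcal/mol below the complex of the two partners, with 1.64 Å for N5-C8 (bond order 0.82), 1.47 Å for N3-C7 (1.00).

The path goes on beyond the point at 97% of that stretch: the energy there is still 11.4 kcal/mol above the minimum at the product end of the path. The calculation gives a reaction energy of -21.5 kcal/mol between the minima at the two ends of the path, in electronic energy at B3LYP-D3(BJ)/def2-SVP in the gas phase.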